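Which bonds have to be made and broken in `COC[C:5]#[N+:2][N-:6][C:8]1=[C:9]([CH3:7])CCCC1>>COC/[CH:5]=[N:2]/[N:6]=[C:8]1/CCCC[C:9]1=[CH2:7]`? The one to make is H7-C5, and the one to break is H7-C7. The step drawn here, read from left to right, is a [1,6] shift of hydrogen from a methyl group, cis to the dipole on the far carbon of the vinyl group, to the nitrile carbon of an N-vinyl nitrile imine, giving an azine. This shift is one of two rival steps of this nitrile imine, and this calculation does not show it to beat the other, ring closure to a 4H-pyrazole. What are you looking at on the left? A nitrile imine: C5 is drawn triple-bonded to N2, N2 bears the positive charge and N6 the negative one. What sits at C5? A methoxymethyl group, and in the reactant C5 has no hydrogen. N6 is joined to C8, a member of a six-membered carbon ring in which C8 and C9 share the double bond, and the other four ring atoms are methylene carbons. C9 bears C7, the methyl carbon that gives up H7. Now the right-hand side, an azine with no formal charges. H7 passes from C7 to C5, and C5 now holds the former H7 beside the methoxymethyl group. N2-C5 is drawn double there. C8-N6 rises to a double bond, C9-C8 drops to a single bond, and C7-C9 rises to a double bond, which leaves C7 as a methylene end on the ring. As its zero a barrier has the reactant at its lowest located minimum; one level serves throughout, B3LYP-D3(BJ)/def2-SVP, and the energies are electronic; the geometries are those optimised in the gas phase, and a solvent model enters by single-point energies on them. This step's barrier is 26.7 kcal/mol in the gas phase and 26.3 kcal/mol in a conductor-like polarizable continuum model of toluene: the change of medium shifts the barrier by -0.4 kcal/mol. With 99 steps of this class counted, the barrier shifts by a median of -0.3 kcal/mol, in eight of ten steps by -0.5 kcal/mol to -0.1 kcal/mol; this step belongs to those counted and lies within that span. As for a further step of this class, to get the barrier in the conductor-like model of toluene, take 0.3 kcal/mol off the one in the gas phase, the margin being 0.2 kcal/mol (so far does the span reach from its median); the margin tells how well the one medium's barrier can stand in for the other's, nothing on the continuum model's accuracy; at 0.2 kcal/mol the margin is over half of the median's 0.3 kcal/mol: the rule says which way the barrier shifts rather than how far. On the present step 26.7 kcal/mol less 0.3 kcal/mol comes out at 26.4 kcal/mol, beside 26.3 kcal/mol computed in the conductor-like model of toluene; the two lie 0.1 kcal/mol apart, inside the margin; the barrier in the gas phase, left as it is, lies 0.4 kcal/mol from the value computed in the conductor-like model of toluene.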